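Which bonds change in the step `C1C[C:5]([CH-:10][N+:7](C2CC2)=[CH2:3])=[C:4]([CH3:1])C1>>C1C/[C:5](=[CH:10]/[N:7](C2CC2)[CH3:3])[C:4](=[CH2:1])C1`, what stands at the reacting atoms, and what does the calculation give for it? The bond H1-C3 has to be made and the bond H1-C1 has to be broken, on the way from `[CH2:3]=[N+:7]([CH-:10][C:5]1=[C:4]([CH3:1])CCC1)C1CC1` to `[CH2:1]=[C:4]1CCC/[C:5]1=[CH:10]/[N:7]([CH3:3])C1CC1`. As drawn, from left to right, this step is a [1,6] shift of hydrogen from a methyl group, cis to the dipole on the far carbon of the vinyl group, to the methylene end of a vinyl azomethine ylide, giving an N-methyl-1-aminodiene. The reactant is a neutral molecule with two formal charges: N7 carries the positive one and C10 the negative one. N7 is joined to C10, to a cyclopropyl group and, by a double bond, to C3, which bears two hydrogens. C10 bears one hydrogen and is joined to C5, a carbon of a five-membered ring. C5 and C4 are neighbours in that ring and are linked by its double bond. C4 bears C1, which holds three hydrogens, H1 among them. The product carries no formal charges. C3 bears three hydrogens, the former H1 among them, and C1 bears two. N7-C3 drops to a single bond, and N7 is neutral. C5-C10 rises to a double bond, which stands outside the ring. C1-C4 rises to a double bond, also outside the ring. C4-C5 drops to a single bond. The geometries come from B3LYP-D3(BJ)/def2-SVP and stay the same at both levels; the comparison is of electronic energies in the gas phase; by reaction energy is meant the difference between the reactant and the product, each at its lowest located minimum. This step's reaction energy reads -24.9 kcal/mol at M06-2X/def2-TZVP and -27.1 kcal/mol at ωB97M-V/def2-TZVP: the reaction energy shifts by -2.2 kcal/mol. In this class, with 127 steps counted, the median shift is -1.7 kcal/mol, with eight of ten between -2.6 kcal/mol and -1.0 kcal/mol; among those counted, this step lies inside that span. On a further step of the class, the reaction energy at ωB97M-V/def2-TZVP is estimated as the one at M06-2X/def2-TZVP less 1.7 kcal/mol, with a margin of 0.9 kcal/mol (how far that span reaches from its median); such a margin covers the move from one level to the other and says nothing of the error left at the second; in this class the margin exceeds half of the median shift (0.9 kcal/mol against 1.7 kcal/mol): eight of ten counted steps shift the same way, by anything from -2.6 kcal/mol to -1.0 kcal/mol, so the rule gives the direction rather than the size. Worked on this step, -24.9 kcal/mol less 1.7 kcal/mol makes -26.6 kcal/mol; the calculation at ωB97M-V/def2-TZVP has -27.1 kcal/mol, a gap of 0.5 kcal/mol, inside the margin; taken over unchanged, the value at M06-2X/def2-TZVP would lie 2.2 kcal/mol from the one at ωB97M-V/def2-TZVP.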